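I take the step as drawn: `C1CC(CC1)([CH:5]CCC/C=C(/c1cccnc1)c1ccccc1)O.O=C([CH:2]=[CH2:6])OC>>C(/CCC[C@@H:5]([CH2:6][CH:2]C(=O)OC)C1(O)CCCC1)=C(\c1cnccc1)c1ccccc1`. C5 is the radical carbon of the substrate, and it bears one hydrogen. C5 is bonded to a ring carbon that carries a hydroxyl group. That carbon belongs to a five-membered ring. The other neighbour of C5 is a chain of three methylene groups. The chain runs on to an alkene with a phenyl ring and a pyridine ring on one of its carbons. In the methyl acrylate, C2 carries the ester group and C6 is the methylene end. What happens here is an attack of a carbon radical on an alkene that carries an acceptor group.

Now the bonds. C5-C6 forms. C6-C2 becomes single. In the product, C2 is the radical carbon, next to the ester group. I put two questions. How close are C5 and C6 at the saddle point? How much has the alkene of the methyl acrylate stretched there?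

The alkene as drawn has C6-C2 measuring 1.33 Å at the reactant end of the path. The saddle point shows a C5-C6 distance of 2.28 Å at the transition state, with C6-C2 measuring 1.36 Å at the saddle. The product holds a C5-C6 distance of 1.58 Å at the path's product end, with C6-C2 of length 1.49 Å at the path's product end.

Geometry is done, so I turn to energy. For the energies I take the setting: gas-phase electronic energy, with barriers counted from the two partners' complex. The energies and coordinates were taken from OrbMol v2, which is a neural network potential. How high is the climb? The calculation yields a barrier of 5.7 kcal/mol. Where does the step finish? I arrive at a reaction energy of -20.7 kcal/mol from the first minimum to the last. The start is one located arrangement of the partners, in one conformer, which need not be the lowest. The potential was built to copy ωB97M-V in def2-TZVPD.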